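`COC(=O)c1ccc([CH2:1][CH2:8][S@:6](C)=[O:7])cc1`

Start with the neighbours of the reacting atoms. C1 is a methylene carbon joined directly to a benzene ring, and C8 is a methylene carbon joined to the sulfur S6. The ring carries a methyl ester group at the position opposite this chain. S6 holds a methyl group and the oxygen O7, and it is a stereocentre, drawn with one defined configuration. Here is the reaction with its labels: `COC(=O)c1ccc([CH2:1][CH2:8][S@:6](C)=[O:7])cc1>>COC(=O)c1ccc([CH:1]=[CH2:8])cc1.C[S:6][OH:7]`. The step drawn here, read from left to right, is a sulfoxide syn elimination.

What do you have on the left? One molecule, a sulfoxide in which a two-carbon chain links the ring to the sulfur. C1 and C8 are joined by a single bond. C1 bears the named hydrogen H1 and one further hydrogen, and C8 bears two hydrogens.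

Which bonds change? Count them with me. Two bonds break: H1-C1 and C8-S6. One bond forms: H1-O7. Where does the hydrogen that moves come from? It comes from C1, the carbon next to C8, and it ends on O7, the oxygen of the sulfoxide group. C8, the carbon that held the sulfur, keeps both of its hydrogens.

And what is new on the right? Two molecules stand there. In the first, C1-C8 rises to a double bond, which gives the ring a vinyl group, with the ester group in its old position. The second is methanesulfenic acid, where S6-O7 drops to a single bond, S6 bears the methyl group and O7, and O7 bears the former H1.

The geometries come from B3LYP-D3(BJ)/def2-SVP; the barriers, electronic energies in the gas phase, count from the reactant at its lowest located minimum. This step's barrier is 22.8 kcal/mol at B3LYP-D3(BJ)/def2-SVP and 28.9 kcal/mol at B3LYP-D3(BJ)/def2-TZVP: it moves by +6.1 kcal/mol. Of its class 35 steps are computed alike: for them that move has a median of +6.5 kcal/mol, and eight of ten lie between +6.0 kcal/mol and +7.2 kcal/mol: this step lies inside that span. A next step of this class computed alike: its barrier at B3LYP-D3(BJ)/def2-SVP plus the class's median, give or take 0.7 kcal/mol, is what to expect at B3LYP-D3(BJ)/def2-TZVP: it held in eight of ten or more of these steps. For this step too the sum came within the allowance: 29.3 kcal/mol, 0.4 kcal/mol from its barrier at B3LYP-D3(BJ)/def2-TZVP; with nothing added the two barriers lie 6.1 kcal/mol apart; this step is itself among the 35 steps counted.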